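The forecaster saw the structures of the two molecules, the bonds that change, the level, the medium and what was asked; it saw no number of the calculation, neither an energy nor a length. The drawing is all that such a reader has, and it runs `C[Si](C)(C)c1cc[n:2]cc1.C#C[CH2:8][Br:6]>>C#C[CH2:8][n+:2]1ccc([Si](C)(C)C)cc1.[Br-:6]`. The step drawn here, read from left to right, is a Menshutkin-type alkylation of an azine at nitrogen by an alkyl halide. Partner A is `C[Si](C)(C)c1cc[n:2]cc1`, which bears N2, and partner B is `C#C[CH2:8][Br:6]`, which bears Br6 and C8. Partner A is a six-membered ring with one nitrogen atom, and a trimethylsilyl group stands on the ring carbon opposite that nitrogen. That nitrogen is N2. The silicon atom carries three methyl groups and one ring carbon. Partner B is a chain of three carbons: a terminal triple bond, then the methylene carbon C8, which carries Br6. On the right-hand side N2 is bonded to C8 and the ring is a cation, while Br6 stands alone as the bromide anion. So N2-C8 forms and C8-Br6 breaks, and the trimethylsilyl group and the triple bond stay as drawn.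

From these structures the forecaster reasoned that the lone pair of N2 would attack C8 and push out Br6. It thought that the trimethylsilyl group would enrich that lone pair slightly and would change little else. The forecaster argued that the triple bond next to C8 would stabilise the loosened carbon at the transition state and that the barrier would be lower than for a simple alkyl bromide. Bromide should be a good leaving group, and the surrounding medium should ease the separation of the two ions. The forecaster concluded with one figure for the barrier. It expected C8-Br6 to be stretched at the transition state beyond its length in partner B, and it expected N2-C8 to be still longer than in the product. From these two distances the forecaster inferred a roughly symmetric transition state, and it judged that this transition state would be central.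

The calculation starts where the structures leave off, with the frontier orbitals of the two partners. Partner A has the HOMO of partner A at -7.2 eV at B3LYP-D3(BJ)/ma-def2-SVP (with p functions on hydrogen) and the LUMO of partner A at -1.3 eV at B3LYP-D3(BJ)/ma-def2-SVP (with p functions on hydrogen). Partner B has the HOMO of partner B at -7.8 eV at B3LYP-D3(BJ)/ma-def2-SVP (with p functions on hydrogen) and the LUMO of partner B at -1.5 eV at B3LYP-D3(BJ)/ma-def2-SVP (with p functions on hydrogen). Which of the two pairings of an occupied with an empty orbital lies closer in energy? The gap from the HOMO of partner B to the LUMO of partner A at B3LYP-D3(BJ)/ma-def2-SVP (with p functions on hydrogen), 6.6 eV, is larger than the gap from the HOMO of partner A to the LUMO of partner B at B3LYP-D3(BJ)/ma-def2-SVP (with p functions on hydrogen), 5.7 eV.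

Next comes the geometry along the path. The path runs in one stage. For the bond to bromine, the optimised structures give a C8-Br6 distance of 2.01 Å at the reactant end of the path and then a C8-Br6 distance of 2.48 Å at the transition state. The forecast of 2.45 Å for C8-Br6 is 0.03 Å shorter than the calculated value and counts as a hit. The saddle point also fixes the other changing bond, with an N2-C8 distance of 2.25 Å. The forecast of 2.10 Å for N2-C8 is 0.15 Å shorter than the calculated value and counts as a hit. The optimised product has an N2-C8 distance of 1.49 Å at the product end of the path. The three reacting atoms stand at an angle N2-C8-Br6 of 165° at the transition state.

The next question is how high the saddle point stands. What follows is free energy (low modes after Grimme, 1 M) at ωB97M-V/def2-TZVP on geometries from B3LYP-D3(BJ)/ma-def2-SVP (with p functions on hydrogen) in a conductor-like polarizable continuum model of acetonitrile wherever nothing else is named, with each barrier counted from the complex of the two partners; the geometries were optimised in that medium too. The barrier in free energy (low modes after Grimme, 1 M) above the complex of the two partners in a conductor-like polarizable continuum model of acetonitrile, always with the saddle point and the minima on both sides as optimised at B3LYP-D3(BJ)/ma-def2-SVP (with p functions on hydrogen), comes to 11.0 kcal/mol at B3LYP-D3(BJ)/ma-def2-SVP (with p functions on hydrogen), 12.0 kcal/mol at B3LYP-D3(BJ)/def2-TZVP, 18.1 kcal/mol at M06-2X/def2-TZVP, 18.4 kcal/mol at ωB97X-D/def2-TZVP and 18.4 kcal/mol at ωB97M-V/def2-TZVP. The blind forecast of 19.0 kcal/mol for the barrier in free energy (low modes after Grimme, 1 M) above the complex of the two partners at ωB97M-V/def2-TZVP//B3LYP-D3(BJ)/ma-def2-SVP (with p functions on hydrogen) in a conductor-like polarizable continuum model of acetonitrile lies 0.6 kcal/mol over the calculated value and counts as a hit. The step as drawn comes out with a -17.2 kcal/mol reaction energy in free energy (low modes after Grimme, 1 M) between the minima at the two ends of the path at ωB97M-V/def2-TZVP//B3LYP-D3(BJ)/ma-def2-SVP (with p functions on hydrogen) in a conductor-like polarizable continuum model of acetonitrile.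

What remains is the look of the saddle point itself. By bond order is meant the Wiberg bond order in the IAO basis, by charge the IAO charge, at B3LYP-D3(BJ)/ma-def2-SVP (with p functions on hydrogen). On this measure the saddle point carries N2-C8 with a bond order of 0.27 at the transition state and C8-Br6 with a bond order of 0.47. N2-C8 has covered 28% of the way to its product bond order, and C8-Br6 has covered 50% of the way to its product bond order. Across the two partners, partner A has given up 0.25 e of charge at the transition state, and partner B has taken up 0.25 e of charge at the transition state. The two forming and breaking bonds have made 39% of their change in bond order on average at the transition state. The blind forecast that the transition state would be central does not hold: the saddle point is early.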